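What can be read off the drawings before any number is asked for? The first partner, `C[C:7](C)=[CH:9]N`, has a carbon-carbon double bond. C7 carries two methyl groups; C9 carries one hydrogen and an amino group. The second partner, `N=[C:2]=[O:4]`, is a chain of three heavy atoms in which C2 stands between a nitrogen and O4, doubly bonded to each. The product, `[H]/N=[C:2]1\[O:4][CH:9](N)[C:7]1(C)C`, is a ring of four atoms. Two bonds form: C7-C2 is a new bond between carbons, and C9-O4 closes the ring. C7-C9 drops to a single bond, and C2-O4 drops to a single bond as well. The double bond from C2 to nitrogen stays outside the ring.

What would one expect from that alone? The forecaster reasoned that the lone pair of the amino group pushes electron density onto C7 and makes it the attacking end. It reasoned that C2 should be the site that accepts the attack, since it lies between two electronegative atoms. The carbon-carbon bond was therefore expected to come first, and the forecaster pictured positive charge near C9 and negative charge on O4 once that bond stood. The closure by oxygen should then cost next to nothing, so the forecaster expected a flat region between the two events and a path in two stages. The forecaster thought the first bond would be midway at the top with the second unformed, and it reasoned that this should count as a central transition state. The barrier was expected to be neither small nor large, because the forecaster thought that separated charge without a surrounding medium would be costly.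

Before any of this can be tested, two conventions have to be known. On energies: what follows is electronic energy at B3LYP-D3(BJ)/def2-SVP in the gas phase wherever nothing else is named, with each barrier counted from the complex of the two partners. On bonding: by bond order is meant the Wiberg bond order in the IAO basis, by charge the IAO charge.

Where do the four reacting atoms stand on the way up? The two new contacts are the thing to watch: 26% into the stretch of the path in which the bonds change, the electronic energy at B3LYP-D3(BJ)/def2-SVP in the gas phase stands at 22.2 kcal/mol above the complex of the two partners; C7-C2 is 1.99 Å long (bond order 0.35), C9-O4 is 2.64 Å long (0.04).

How high is the top? The calculation finds a 28.6 kcal/mol barrier in electronic energy above the complex of the two partners at B3LYP-D3(BJ)/def2-SVP in the gas phase. A second level on the same geometry gives a 26.7 kcal/mol barrier in electronic energy above the complex of the two partners at ωB97M-V/def2-TZVP//B3LYP-D3(BJ)/def2-SVP in the gas phase. On the height, the blind forecast of 14.0 kcal/mol for the barrier in electronic energy above the complex of the two partners at B3LYP-D3(BJ)/def2-SVP in the gas phase came out 14.6 kcal/mol too low.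

Where along the stretch does that top lie? The transition state comes at 48% of the stretch of the path in which the bonds change. The blind forecast that the transition state would be central holds: judged by how far the bond changes have come, the transition state is central.

What remains to be asked is what O4 is doing beyond the top. The distance from O4 to C9 is the thing to look at: 76% into the stretch of the path in which the bonds change, the electronic energy at B3LYP-D3(BJ)/def2-SVP in the gas phase stands at 18.7 kcal/mol above the complex of the two partners; C7-C2 is 1.53 Å long (bond order 0.90), C9-O4 is 2.00 Å long (0.45).

Do the two bonds change one by one? Concerning the sequence, the blind forecast that C7-C2 would change before C9-O4 along the path holds: along the path C9-O4 lags behind C7-C2. As for the form of the path, the forecast that the path would run in two stages does not hold: the path runs in one stage.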